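Start with what the forecaster could see, and what it could not. It had the two drawn reactants, the product, the list of bonds that change, and the level and medium of the calculation to come. It had no energy, no length, no charge. You are in the same seat for a moment. To fix the names, partner A is `[CH2:7]=[C:6](C)[C:5](=[CH2:1])F`, which bears C1, C5, C6 and C7, and partner B is `CC[CH:3]=[O:4]`, which bears C3 and O4. The whole change is `C[C:6](=[CH2:7])[C:5](F)=[CH2:1].CC[CH:3]=[O:4]>>CC[C@H:3]1[CH2:1][C:5](F)=[C:6](C)[CH2:7][O:4]1`. Read it off the drawing: C1-C3 forms and C7-O4 forms, so the product holds a six-membered ring with one oxygen in it. C5 bears the fluorine and C6 bears a methyl group.

How did the forecaster get from there to numbers? The forecaster reasoned that a plain aldehyde and a diene with only a fluorine and a methyl group would offer no strong polarization to help the barrier. It reasoned that the fluorine on C5 should feed some electron density toward C1. The forecaster thought that the polarized carbonyl group would let the carbon end C3 be reached readily by C1, and it thought that O4 would be slow to bond to C7. The carbon-carbon distance at the saddle point was therefore expected to be the tighter one, and the carbon-oxygen distance was expected to be noticeably longer. For the barrier, the forecaster assumed an electronic cost and expected a further free-energy cost for bringing two molecules into one. The forecaster pictured one bond advanced and the other beginning, and it concluded that the transition state should be central.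

Now the calculation. What does the saddle point look like? The reacting atoms form a ring of six atoms, endo, and the optimised structure vibrates with a single imaginary frequency of 558i cm-1. In that structure you find C1-C3 at 2.01 Å at the transition state. On this carbon-carbon distance, the forecast of 2.05 Å for C1-C3 came out 0.04 Å too long, which counts as a hit. The other closing contact is C7-O4 at 2.07 Å. The forecast of 2.50 Å for C7-O4 came out 0.43 Å too long.

How far along are the bonds? A convention is needed for that: charges are IAO charges and bond orders are Wiberg bond orders in the IAO basis, at B3LYP-D3(BJ)/def2-SVP. With it, C1-C3 stands at 50% of its change in bond order at the transition state, and C7-O4 stands at 34% of its change in bond order. For the pair, on average the two forming bonds stand at 42% of their change in bond order. As to where on the path the saddle point lies, the blind forecast that the transition state would be central holds: the saddle point is central.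

Where does the electronic cost sit? Before any energy, note the convention: unless something else is named, an energy here is a free energy (low modes after Grimme, 1 M) at ωB97M-V/def2-TZVP on geometries from B3LYP-D3(BJ)/def2-SVP in the gas phase, and a barrier is counted from the separated molecules. Split between the two molecules, the 25.7 kcal/mol of electronic energy to distort partner A, the 16.5 kcal/mol of electronic energy to distort partner B and the electronic interaction energy of -21.2 kcal/mol between them add up to the barrier of 21.0 kcal/mol in electronic energy above the separated molecules at B3LYP-D3(BJ)/def2-SVP in the gas phase. Charge has moved as well: partner A has given up 0.20 e of charge at the transition state.

And how high is the barrier in free energy? The answer for this pair is a barrier in free energy (low modes after Grimme, 1 M) above the separated molecules at ωB97M-V/def2-TZVP//B3LYP-D3(BJ)/def2-SVP in the gas phase that comes to 39.4 kcal/mol. Set beside that number, the blind forecast of 32.0 kcal/mol for the barrier in free energy (low modes after Grimme, 1 M) above the separated molecules at ωB97M-V/def2-TZVP//B3LYP-D3(BJ)/def2-SVP in the gas phase came out 7.4 kcal/mol too low.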